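Let us start at the board with the imine. In `C[C:6](C)=[N:4]c1ccc(C#N)cc1` the carbon C6 carries two methyl groups and a double bond to N4, and N4 carries the aryl ring. Across from it we draw `[CH3:7][OH:5]`, where C7 has three hydrogens, one of them H7, and O5 has H5. Now we follow those two hydrogens. H7 moves from C7 to C6, so H7-C6 forms and H7-C7 breaks. H5 moves from O5 to N4, so H5-N4 forms and O5-H5 breaks. C7-O5 rises to a double bond and C6-N4 drops to a single bond. Written out for one member, the step is `[CH3:7][OH:5].C[C:6](C)=[N:4]c1ccc(C#N)cc1>>[CH2:7]=[O:5].C[CH:6](C)[NH:4]c1ccc(C#N)cc1`. Two bonds form and two break in this one step, and every member shares that change.

What differs is the ring on N4, and C6 is bonded to N4 on the other side. We can sort the rings as drawn. The 4-cyanophenyl member, `C[C:6](C)=[N:4]c1ccc(C#N)cc1`, and the 4-bromophenyl member, `C[C:6](C)=[N:4]c1ccc(Br)cc1`, each have one group on the ring carbon opposite the carbon bonded to N4. The 3-cyanophenyl member, `C[C:6](C)=[N:4]c1cccc(C#N)c1`, has its group at a position numbered three, and the 3,5-difluorophenyl member, `C[C:6](C)=[N:4]c1cc(F)cc(F)c1`, has fluorine at both of the positions of that kind. In the pentafluorophenyl member, `C[C:6](C)=[N:4]c1c(F)c(F)c(F)c(F)c1F`, every remaining ring carbon bears fluorine, including the two beside the carbon bonded to N4.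

What might the structures alone lead us to anticipate? The forecaster reasoned that the hydride move to C6 would be the demanding part. It argued that groups pulling density out of the ring would drain N4 and then C6. The forecaster thought that such groups would also make N4 less basic, but it judged that the proton transfer would be less sensitive. The forecaster concluded that the hydride part should decide the ordering. The forecaster expected that the pentafluorophenyl member would have the lowest barrier, with fluorines pulling from every position. The 4-cyanophenyl member should come next, since a para cyano group should withdraw by two routes. The 3,5-difluorophenyl member should stand next, and the 3-cyanophenyl member should stand after it. The 4-bromophenyl member should be the weakest acceptor and should have the highest barrier.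

Before we write any energy down, we fix the convention: the level is ωB97M-V/def2-TZVP//B3LYP-D3(BJ)/def2-SVP in the gas phase and the energies are given in electronic energy, unless something else is named; a barrier is counted from the separated molecules. On the order of the five barriers, the blind forecast that the barriers would rise in the order the pentafluorophenyl member, the 4-cyanophenyl member, the 3,5-difluorophenyl member, the 3-cyanophenyl member and the 4-bromophenyl member does not hold: in rising order of the barrier in electronic energy above the separated molecules at ωB97M-V/def2-TZVP//B3LYP-D3(BJ)/def2-SVP in the gas phase: the 4-bromophenyl member, 30.7 kcal/mol, and the 3-cyanophenyl member, 31.0 kcal/mol, and the 3,5-difluorophenyl member, 31.3 kcal/mol, and the 4-cyanophenyl member, 31.4 kcal/mol, about the same; the pentafluorophenyl member, 34.8 kcal/mol. Across the members we note a range of 4.1 kcal/mol between the lowest and the highest value of the barrier in electronic energy above the separated molecules at ωB97M-V/def2-TZVP//B3LYP-D3(BJ)/def2-SVP in the gas phase in the series.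

Which other quantity changes from member to member? Let us take the reaction energy. The calculation has a reaction energy of 0.6 kcal/mol in electronic energy between the separate, relaxed molecules of the two sides at ωB97M-V/def2-TZVP//B3LYP-D3(BJ)/def2-SVP in the gas phase for the pentafluorophenyl member. Beside that we write a reaction energy of 0.1 kcal/mol in electronic energy between the separate, relaxed molecules of the two sides at ωB97M-V/def2-TZVP//B3LYP-D3(BJ)/def2-SVP in the gas phase for the 4-bromophenyl member. Then comes a reaction energy of -0.3 kcal/mol in electronic energy between the separate, relaxed molecules of the two sides at ωB97M-V/def2-TZVP//B3LYP-D3(BJ)/def2-SVP in the gas phase for the 3-cyanophenyl member. The next entry on the board is a reaction energy of -0.6 kcal/mol in electronic energy between the separate, relaxed molecules of the two sides at ωB97M-V/def2-TZVP//B3LYP-D3(BJ)/def2-SVP in the gas phase for the 3,5-difluorophenyl member. We close the column with a reaction energy of -1.0 kcal/mol in electronic energy between the separate, relaxed molecules of the two sides at ωB97M-V/def2-TZVP//B3LYP-D3(BJ)/def2-SVP in the gas phase for the 4-cyanophenyl member.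

Now we look at the geometry of the saddle point. How long is O5-H5 there? In rising order of the length of O5-H5 at the transition state: the pentafluorophenyl member, 1.36 Å; the 4-cyanophenyl member, 1.43 Å, and the 3,5-difluorophenyl member, 1.44 Å, and the 3-cyanophenyl member, 1.44 Å, and the 4-bromophenyl member, 1.46 Å, about the same. For the bond that H7 makes to C6, the optimised structures have H7-C6 at 1.49 Å at the transition state of the pentafluorophenyl member and H7-C6 at 1.52 Å at the transition state of the 4-bromophenyl member.

How far has each bond come? For that we turn to bond orders, and the bond orders are of Wiberg's kind, in the IAO basis, at B3LYP-D3(BJ)/def2-SVP. We begin with the nitrogen side. In rising order of the share of its change in bond order that H5-N4 has made at the transition state: the pentafluorophenyl member, 65%; the 4-bromophenyl member, 71%, and the 3,5-difluorophenyl member, 72%, and the 3-cyanophenyl member, 72%, and the 4-cyanophenyl member, 72%, about the same. On the oxygen side, in rising order of the share of its change in bond order that O5-H5 has made at the transition state: the pentafluorophenyl member, 65%; the 3,5-difluorophenyl member, 72%, and the 4-bromophenyl member, 72%, and the 4-cyanophenyl member, 72%, and the 3-cyanophenyl member, 73%, about the same. Then we turn to H7 in two members. H7-C6 stands at 37% of its change in bond order at the transition state of the pentafluorophenyl member, and H7-C7 stands at 40% of its change in bond order. For comparison, H7-C6 stands at 35% of its change in bond order at the transition state of the 4-bromophenyl member.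

How evenly do the bonds change? The calculation sets a synchronicity of 0.83 at the transition state of the pentafluorophenyl member beside a synchronicity of 0.78 at the transition state of the 4-cyanophenyl member. Over all four bonds, the four forming and breaking bonds have made 52% of their change in bond order on average at the transition state of the pentafluorophenyl member. Where does that leave the saddle point on the path? The transition state is central in all five members.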